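`COC[CH2:8][C:3][N:1](C)C`

In the reactant, C3 is bonded to just two atoms, C8 and the nitrogen N1, and it carries no hydrogen. N1 bears two methyl groups. The neighbouring carbon C8 carries two hydrogens, one of them named H8, and a methoxymethyl group. The methylene carbon of that group links C8 to the ether oxygen, which carries the terminal methyl group. The reaction as drawn is `COC[CH2:8][C:3][N:1](C)C>>COC/[CH:8]=[CH:3]/[N:1](C)C`. As drawn, from left to right, this step is a 1,2-shift of hydrogen in a singlet carbene. On the product side, C3 holds the former H8 and N1 and is doubly bonded to C8, which keeps its other hydrogen and its methoxymethyl group. Reading the two sides against each other gives the bond changes: H8-C3 forms, H8-C8 breaks, and C8-C3 rises to a double bond. N1 stays attached to C3 on both sides, and the two methyl groups on N1 and the ether oxygen keep their drawn connections. One hydrogen moves, between two adjacent carbons, so the drawn changes centre on H8, C8 and C3.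

What the drawing leaves open is the energy of this passage and the positions of H8 along it. For the numbers that follow, the level is B3LYP-D3(BJ)/def2-SVP in the gas phase, the energies are given in electronic energy and a barrier is counted from the minimum at the reactant end of the path, unless something else is named. For the bonds, bond orders are Wiberg bond orders in the IAO basis. The path runs in one stage.

H8 is the atom to follow, with its distances to C3 and C8: once 27% of the stretch of the path in which the bonds change lies behind, the electronic energy at B3LYP-D3(BJ)/def2-SVP in the gas phase has come to 17.1 kcal/mol above the minimum at the reactant end of the path; H8-C3 measures 1.56 Å (bond order 0.15), H8-C8 measures 1.16 Å (0.75). Where does the transition state lie? The transition state comes at 58% of the stretch of the path in which the bonds change. Judged by how far the bond changes have come at the transition state, 54% on average (under 40% early, over 60% late), the transition state is central; the per cent of the stretch says where it lies on the way, which is another measure. How high is the barrier at that point? In the calculation, the path has a barrier that comes to 29.1 kcal/mol in electronic energy above the minimum at the reactant end of the path at B3LYP-D3(BJ)/def2-SVP in the gas phase. Beside it stands a barrier that comes to 31.1 kcal/mol in electronic energy above the minimum at the reactant end of the path at ωB97M-V/def2-TZVP//B3LYP-D3(BJ)/def2-SVP in the gas phase.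

H8-C3 and H8-C8 are again the bonds to read on the product side of the transition state: once 97% of the stretch of the path in which the bonds change lies behind, the electronic energy at B3LYP-D3(BJ)/def2-SVP in the gas phase has come to 5.1 kcal/mol above the minimum at the reactant end of the path; H8-C3 measures 1.13 Å (bond order 0.88), H8-C8 measures 1.76 Å (0.05). At 97% of that stretch the path is not yet at its end: the energy there lies 38.6 kcal/mol above the minimum at the product end of the path. The calculation gives a -33.5 kcal/mol reaction energy in electronic energy between the minima at the two ends of the path at B3LYP-D3(BJ)/def2-SVP in the gas phase.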